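Begin at the far end of the drawing, with the lactam: `O=C1NN(c2ccccc2)CC12CCN(CCC[C@@]1(c3ccc(Cl)c(Cl)c3)CC[CH2:2][N:3]([C:5]([c:1]3ccccc3)=[O:6])[CH2:4]1)CC2`. That five-membered ring holds a carbonyl, a bonded pair of nitrogens, one bearing a phenyl group, and a methylene, and it shares its spiro carbon with a piperidine. The nitrogen of that piperidine carries a propyl chain, which runs out to a quaternary carbon in a second piperidine, and that carbon also holds a dichlorophenyl group. Walk round this second ring and you reach N3, flanked by C2 and C4, with C4 the methylene next to the quaternary carbon. N3 carries the benzoyl group: C5 is the carbonyl carbon, O6 its oxygen, C1 the first carbon of the phenyl ring, and C5-N3 is the moving part. The step is a turn about the carbon-nitrogen bond in a tertiary amide. The numbers below have a single origin. Both geometries and energies were produced by the neural network potential OrbMol v2.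

A forecaster was given a note on the starting form, the drawing and the kind of step, and no number. It reasoned that rotation had to break the donation of the nitrogen lone pair into the carbonyl, and that the aryl group on C5, already competing for the carbonyl's electron demand, left this amide less conjugated than an alkyl amide. It took the piperidine ring to be twisted out of the amide plane in the ground state, which weakened the resonance further, and it judged that with nothing around the molecule to stabilise the polar form the barrier lost a little more. At the outset it placed plain methylene C2 beside O6 and C4, next to the crowded quaternary carbon, beside the phenyl ring, and it took this as probably the slightly more strained rotamer, though by too little to matter for the barrier. It treated the remote spiro amine as a spectator unless it folded back. At the top it pictured N3 pyramidalised, its lone pair roughly in the carbonyl plane, and C5-N3 stretched to a nearly single-bond length. It reckoned the phenyl ring could then conjugate better with the carbonyl and offset part of the cost, and it committed to a figure on that basis.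

Now the calculation. Barriers start from the first minimum, in gas-phase electronic energy, if nothing else is said. The step costs a 17.7 kcal/mol barrier in electronic energy. The barrier belongs to one initial conformer. The same step carries a free energy barrier of 17.2 kcal/mol at 298 K and one atmosphere (low modes treated after Grimme). On the barrier in electronic energy the forecaster said 13.5 kcal/mol, which is 4.2 kcal/mol too low. The end lies at 0.6 kcal/mol in electronic energy against the start, which counts as level, and the free energy of the step at 298 K comes to 0.3 kcal/mol. OrbMol v2 was fitted to ωB97M-V/def2-TZVPD.

Take the geometry next, walking the same way round the ring. C2 and C4 trade places: C2 is on the side of O6 at the outset, C4 at the finish. The dihedral angle O6-C5-N3-C2 reads 72° at the top, against about 0° at the outset and about 160° at the finish, and the torsion O6-C5-N3-C4 reads -68° at the top, against about -150° at the outset and about 0° at the finish. At the top C2 and C4 straddle the carbonyl plane and lean toward O6. At the outset C5-N3 is 1.37 Å, at the top 1.43 Å, at the finish 1.37 Å. The guess of 1.45 Å for the axis at the saddle point lay 0.02 Å too long. The angle sum at N3 is 354° at the outset, about 345° at the top and 358° at the finish. At the outset C5-O6 is 1.22 Å, at the top 1.21 Å, at the finish 1.22 Å, and at the outset C5-C1 is 1.50 Å, at the top 1.49 Å, at the finish 1.50 Å. The group joined through C5-C1 turns as well. One limit stays on the page. Just one of the two paths over the top was calculated.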